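`COC(=O)[CH:7]=[N+:3]=[N-:8].C[C:9]#[C:5]Br>>COC(=O)[C@H:7]1[N:3]=[N:8][C:9](C)=[C:5]1Br`

`C[Si](C)(C)[CH:7]=[N+:3]=[N-:8].C[C:9]#[C:5]Br>>C[Si](C)(C)[C@H:7]1[N:3]=[N:8][C:9](C)=[C:5]1Br`

The two reactions drawn here belong to one class: read from left to right, each is a 1,3-dipolar cycloaddition of a diazo compound to an alkyne.

A single substituent on C7 separates the two drawings. In the methoxycarbonyl member C7, the diazo carbon, bears a methoxycarbonyl group through its carbonyl carbon, in `COC(=O)[CH:7]=[N+:3]=[N-:8]`; in the trimethylsilyl member the same carbon bears a trimethylsilyl group through silicon, in `C[Si](C)(C)[CH:7]=[N+:3]=[N-:8]`. Each diazo compound also has one hydrogen on C7, and its chain runs from C7 through N3, which carries the formal positive charge, to the terminal N8, which carries the formal negative charge. The partner is identical in both members: `C[C:9]#[C:5]Br`, a bromoalkyne whose triple bond C5-C9 has bromine on C5 and a methyl group on C9. In both reactions two bonds form, C7-C5 and N8-C9, and none is broken in the drawing. C7-N3 drops to a single bond, and C5-C9 is a double bond in the product. The varied group stands directly on C7, an atom that gains a bond. The products are `COC(=O)[C@H:7]1[N:3]=[N:8][C:9](C)=[C:5]1Br` and `C[C:9]1=[C:5](Br)[C@@H:7]([Si](C)(C)C)[N:3]=[N:8]1`: rings of five atoms, C7, N3, N8, C9 and C5, with a nitrogen-nitrogen double bond between N3 and N8, a carbon-carbon double bond between C9 and C5, and C7 as a saturated ring carbon holding the varied group and one hydrogen.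

Each structure is the one optimised in the gas phase, with the solvent model added by a single-point calculation; the barriers are given in electronic energy, all of them at B3LYP-D3(BJ)/def2-SVP; both members' barriers are counted from the separated molecules; which barrier is the lower is said only for gaps over 1.0 kcal/mol.

In the gas phase one finds a barrier of 16.3 kcal/mol for the methoxycarbonyl member and of 12.7 kcal/mol for the trimethylsilyl member; between the two lies a gap of 3.6 kcal/mol, the trimethylsilyl member being the lower.

The barriers in a conductor-like polarizable continuum model of acetonitrile are 17.8 kcal/mol for the methoxycarbonyl member and 14.0 kcal/mol for the trimethylsilyl member: the two lie 3.8 kcal/mol apart, and the trimethylsilyl member has the lower barrier.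

The methoxycarbonyl member's barrier moves by +1.5 kcal/mol from the gas phase to the conductor-like model of acetonitrile, the trimethylsilyl member's by +1.3 kcal/mol: the gap (the trimethylsilyl member's barrier less the methoxycarbonyl member's) goes from -3.6 kcal/mol to -3.8 kcal/mol and so moves by 0.2 kcal/mol.

Taking the counted pairs of the class together, 326 pairs of 312 reactions, by size, the median move is 1.5 kcal/mol for a barrier and 0.6 kcal/mol for a gap, and eight gaps of ten move by 1.4 kcal/mol or less; among the 225 pairs with a called gap in the gas phase the order is the same in the conductor-like model of acetonitrile for 203, the other way round for 1 and too close to call for 21; this pair is among those counted.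

Where a further pair of the class comes in, carry the gap over from the gas phase to the conductor-like model of acetonitrile unchanged and allow 1.4 kcal/mol, which covers eight cases of ten; against a gap's 0.6 kcal/mol, a barrier's own median move is 1.5 kcal/mol: twice as much or more; what is counted is what the change of medium does to a pair's gap, not the error of the continuum model.

This pair's gap moves by 0.2 kcal/mol, within the allowance of 1.4 kcal/mol; the pair's order holds: the trimethylsilyl member has the lower barrier in the gas phase and in the conductor-like model of acetonitrile.

How often such an estimate holds was counted on some computed cases of the class; for further cases it may hold less often.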